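Two bonds have to be made in `C[CH:9]=[N+:3]=[N-:2].CCS[CH:4]=[CH2:5]>>CCS[C@H:4]1[N:2]=[N:3][C@@H:9](C)[CH2:5]1`: C9-C5 and N2-C4. The step drawn here, read from left to right, is a 1,3-dipolar cycloaddition of a diazo compound to an alkene. No atom leaves either reactant; every heavy atom of both stays in the drawn product. In the diazo compound, `C[CH:9]=[N+:3]=[N-:2]`, C9 carries the methyl group and a hydrogen and is joined to N3, which is joined in turn to the terminal N2. In the alkene, `CCS[CH:4]=[CH2:5]`, C4 carries the sulfur of the ethylthio group and C5 is the methylene end. The new bonds therefore join C9 to the methylene end and N2 to the carbon that bears sulfur. In `CCS[C@@H:4]1[CH2:5][C@H:9](C)[N:3]=[N:2]1`, the five atoms C9, N3, N2, C4 and C5 make up a ring, and the methyl group and the ethylthio group stand on the two ring carbons that flank the nitrogen pair. C9-N3 drops to a single bond, and so does C5-C4. N3-N2 is drawn double on both sides of the reaction.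

What the drawing leaves open is the height of the energy at the transition state and the place of that state on the path. The setting, unless another is named: electronic energy, B3LYP-D3(BJ)/def2-SVP, the gas phase, with a barrier measured from the complex of the two partners. By bond order is meant the Wiberg bond order in the IAO basis. The path has a single stage.

Where on the path does the transition state lie? The transition state lies at 36% of the stretch of the path in which the bonds change. The pairs to read at this point are C9 with C5 and N2 with C4: at 36% of the stretch of the path in which the bonds change, the electronic energy at B3LYP-D3(BJ)/def2-SVP in the gas phase is 16.0 kcal/mol above the complex of the two partners, with C9-C5 at 2.18 Å (bond order 0.37), N2-C4 at 2.41 Å (0.26). The transition state holds C9, N3, N2, C4 and C5 in a ring of five atoms.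

How high is the barrier? In the calculation the step has a barrier that comes to 16.0 kcal/mol above the complex of the two partners, in electronic energy at B3LYP-D3(BJ)/def2-SVP in the gas phase. Right beside it stands a barrier that comes to 17.8 kcal/mol above the complex of the two partners, in electronic energy at ωB97M-V/def2-TZVP//B3LYP-D3(BJ)/def2-SVP in the gas phase.

How far have the forming bonds come at the transition state? Early or late is judged here by the bond orders: on average the two forming bonds have come 32% of their way at the transition state (early under 40%, late over 60%), which makes it early; the place on the way, in per cent of the stretch, is a second measure.

The same pairs of atoms, C9 with C5 and N2 with C4, are the ones to read again on the descent: at 96% of the stretch of the path in which the bonds change, the electronic energy at B3LYP-D3(BJ)/def2-SVP in the gas phase is 21.7 kcal/mol below the complex of the two partners, with C9-C5 at 1.56 Å (bond order 0.97), N2-C4 at 1.70 Å (0.86). From the point at 96% of that stretch the energy has 7.6 kcal/mol yet to fall to the minimum at the product end of the path. The calculation gives a reaction energy that comes to -29.3 kcal/mol between the minima at the two ends of the path, in electronic energy at B3LYP-D3(BJ)/def2-SVP in the gas phase. With the geometries unchanged, a better level, ωB97M-V/def2-TZVP, gives this step a reaction energy of -36.9 kcal/mol.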